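The first thought on seeing this step concerns the ring and what leaves it: `C[C:10]1=[CH:6][CH2:3][S:2](=O)(=O)[CH2:8][CH:4]=[C:7]1c1ccc(F)cc1>>C/[C:10]([CH:6]=[CH2:3])=[C:7](\c1ccc(F)cc1)[CH:4]=[CH2:8].O=[S:2]=O`. The step drawn here, read from left to right, is a cheletropic loss of sulfur dioxide from a 2,7-dihydrothiepine 1,1-dioxide to a hexa-1,3,5-triene whose middle double bond is cis along the chain. In the triene that forms, the chain runs cis through the middle double bond, so the two other groups on that bond, one of them a methyl group, stand cis to each other; whether the bond is labelled E or Z depends only on the priority ranks of its groups.

The ring as drawn has seven atoms, with S2 between the methylene carbons C3 and C8. C10 bears the methyl group and C7 bears the fluorophenyl group. C3-S2 and C8-S2 break and sulfur dioxide leaves. C6-C10 and C7-C4 drop to a single bond, while C3-C6, C10-C7 and C4-C8 rise to a double bond.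

The forecaster reasoned that eight electrons would reorganize in a single cyclic array and that both carbon-sulfur bonds would loosen in the same transition state. It judged that the gain in entropy from fragmentation would lower the barrier in free energy. It thought that the flexible ring should reach the required geometry without much cost. The forecaster inferred its figure for the barrier from these considerations. The forecaster reasoned that each sulfone carbon-sulfur bond would be stretched from its usual length by a partial break at the saddle point. The fluorophenyl group on C7 might delocalize charge or radical character at the C4-C7 end, and the forecaster inferred that C8-S2 would be a little longer than C3-S2. The forecaster pictured stretched bonds alongside a triene conjugation still incomplete, and it concluded that the transition state would be central.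

What does the optimised geometry show for the two breaking bonds? The calculation starts from a C3-S2 distance of 1.85 Å at the reactant end of the path and a C8-S2 distance of 1.85 Å. The structure at the transition state has a C3-S2 distance of 2.29 Å at the transition state, and the forecast of 2.28 Å for C3-S2 was 0.01 Å too short, which counts as a hit. The second breaking bond stands at a C8-S2 distance of 2.52 Å; the forecast of 2.36 Å for C8-S2 was 0.16 Å too short.

How far have the bonds come in electronic terms? The bond orders are of Wiberg's kind, in the IAO basis and the charges are IAO charges, at B3LYP-D3(BJ)/def2-SVP. The breaking pair appears as C3-S2 with a bond order of 0.31 at the transition state and C8-S2 with a bond order of 0.19. The three bonds that end up double in the triene appear as C3-C6 with a bond order of 1.47, C10-C7 with a bond order of 1.41 and C4-C8 with a bond order of 1.60. The two bonds drawn double in the ring appear as C6-C10 with a bond order of 1.34 and C7-C4 with a bond order of 1.26.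

The sulfur atom pairs a charge of 1.90 e on S2 at the reactant end of the path with a charge of 1.46 e on S2 at the transition state. At the first methylene carbon the pairing is a charge of -0.44 e on C3 at the reactant end of the path with a charge of -0.34 e on C3 at the transition state. The second methylene carbon has a charge of -0.44 e on C8 at the reactant end of the path beside a charge of -0.30 e on C8 at the transition state.

Progress along each breaking bond can be stated directly: C3-S2 has covered 59% of the way to its product bond order, and C8-S2 has covered 74% of the way to its product bond order. On average the two breaking bonds stand at 67% of their change in bond order, with a synchronicity of 0.89 at the transition state. As to where the transition state stands on the path, the blind forecast that the transition state would be central does not hold: the saddle point is late.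

The energies remain. Unless something else is named, an energy here is a free energy (low modes after Grimme, 1 atm) at PBE0-D3(BJ)/def2-SVP on geometries from B3LYP-D3(BJ)/def2-SVP in the gas phase, and a barrier is counted from the minimum at the reactant end of the path. For the whole step the calculation gives a reaction energy of 21.2 kcal/mol in free energy (low modes after Grimme, 1 atm) between the minima at the two ends of the path at PBE0-D3(BJ)/def2-SVP//B3LYP-D3(BJ)/def2-SVP in the gas phase. The climb comes out as a barrier of 27.8 kcal/mol in free energy (low modes after Grimme, 1 atm) above the minimum at the reactant end of the path at PBE0-D3(BJ)/def2-SVP//B3LYP-D3(BJ)/def2-SVP in the gas phase. The blind forecast of 26.0 kcal/mol for the barrier in free energy (low modes after Grimme, 1 atm) above the minimum at the reactant end of the path at PBE0-D3(BJ)/def2-SVP//B3LYP-D3(BJ)/def2-SVP in the gas phase was 1.8 kcal/mol too low, which counts as a hit.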